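The forecaster could see the structures, the bonds that change, the level and the medium; it could see no number of the calculation. The step in question is `CC1(C)[C@H]2C[C@@H]1C[C@@H]([N:7](CCC[CH2:4][Br:2])Cc1cnccn1)[C@@H]2C>>CC1(C)[C@@H]2C[C@H]1[C@@H](C)[C@H]([N+:7]1([CH2:4]CCC1)Cc1cnccn1)C2.[Br-:2]`. Read left to right, the step is a cyclisation in which an amine expels bromide from its own chain. In the reactant N7 carries three substituents: a chain of four carbons with Br2 on its terminal carbon C4, a methylene linked to a pyrazine ring, and a carbon of the bicyclic framework. N7-C4 forms and C4-Br2 breaks. The product pairs a cation holding a five-membered ring with a bromide anion.

The forecaster reasoned that separating a cation and an anion in the gas phase would make the transition state costly. It expected that transition state to be fairly late, with considerable ionic character. The forecaster expected several features to lower the barrier: a good leaving group in bromide, a polarisable tertiary nitrogen and a tether that would hold N7 close to C4. Five-membered closure should help as well, at some cost from bending the attack angle away from linear. The substituents on N7 should reduce its nucleophilicity. From this balance the forecaster inferred a value for the barrier. The forecaster pictured C4-Br2 as strongly stretched from its normal length. N7-C4 should be fairly advanced and should remain clearly longer than in the product. The late character and the ring constraint should both favour a short forming distance.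

Both energies and geometries were taken from the neural network potential OrbMol v2. In what comes next, the measure is gas-phase electronic energy, from the minimum on the reactant side. For the height of this step, the calculation finds a barrier of 29.9 kcal/mol. The blind forecast of 23.0 kcal/mol for the barrier came out 6.9 kcal/mol too low. The balance of the step as drawn is a reaction energy of 12.7 kcal/mol, from the first minimum to the last, with the products together as an ion pair. The path began from one starting conformer.

The remaining questions concern the two changing bonds. GFN2-xTB gave the Wiberg bond orders. How far they have changed is given by N7-C4 with a bond order of 0.37 at the saddle point, beside C4-Br2 with a bond order of 0.51. The carbon-bromine bond comes next, with C4-Br2 measuring 1.95 Å at the reactant end of the path. Against that value stands C4-Br2 measuring 2.54 Å in the transition state, and the guess of 2.60 Å for C4-Br2 was 0.06 Å too long. The forming bond has an N7-C4 length of 1.51 Å at the path's end, set against N7-C4 measuring 1.98 Å in the transition state. The forecast of 2.05 Å for N7-C4 proved 0.07 Å too long. The potential was trained to match ωB97M-V/def2-TZVPD. The reaction energy is uphill only because nothing solvates the ions in the gas phase: in a polar solvent such a ring closure runs downhill, to the ammonium salt.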